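`C[Si](C)(C)[N:9]=[N+:3]=[N-:1].C[CH:6]=[CH2:4]`

Five atoms make up the ring in which the bonds change at the saddle point of this cycloaddition: the three azide nitrogens N9, N3 and N1 and the two alkene carbons C4 and C6. The whole step is `C[Si](C)(C)[N:9]=[N+:3]=[N-:1].C[CH:6]=[CH2:4]>>C[Si](C)(C)[N:9]1[N:3]=[N:1][CH2:4][C@H:6]1C`. In the azide `C[Si](C)(C)[N:9]=[N+:3]=[N-:1]` the nitrogen N9 carries the trimethylsilyl group, N3 is the central atom with the formal positive charge, and N1 is the terminal atom with the formal negative charge. In propene `[CH2:4]=[CH:6]C` the carbon C6 bears the methyl group and C4 is the methylene end.

Read from the drawn structures, two bonds form. N9-C6 is a new bond joining the silylated nitrogen to the methyl-bearing carbon, and N1-C4 is a new bond joining the terminal nitrogen to the methylene carbon. Within the fragments, N9-N3 drops to a single bond and C6-C4 drops to a single bond. The product `C[C@@H]1CN=NN1[Si](C)(C)C` is thus a heterocycle in which the methyl group and the silyl group stand on neighbouring ring atoms.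

What the structures leave open is the energy. How high does the saddle point lie above the two molecules, and how far does the answer depend on the level chosen for the energy? A convention is needed to begin with: barriers are counted from the separated molecules; unless something else is named they are given in electronic energy, in the gas phase, at B3LYP-D3(BJ)/def2-SVP. The saddle point and the minima on both sides were optimised at that level alone; every further level is a single point on those structures.

For the geometry's own level the calculation finds a 17.2 kcal/mol barrier in electronic energy above the separated molecules at B3LYP-D3(BJ)/def2-SVP in the gas phase. The product side comes with a reaction energy of -21.7 kcal/mol in electronic energy between the separate, relaxed molecules of the two sides at B3LYP-D3(BJ)/def2-SVP in the gas phase.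

The next level in the series yields a 23.0 kcal/mol barrier in electronic energy above the separated molecules at ωB97M-V/def2-TZVP//B3LYP-D3(BJ)/def2-SVP in the gas phase. Set against the starting value, going from B3LYP-D3(BJ)/def2-SVP to ωB97M-V/def2-TZVP//B3LYP-D3(BJ)/def2-SVP, in electronic energy in the gas phase, raises the barrier, counted from the separated molecules, by 5.9 kcal/mol. Its companion for the product side is a reaction energy of -24.4 kcal/mol in electronic energy between the separate, relaxed molecules of the two sides at ωB97M-V/def2-TZVP//B3LYP-D3(BJ)/def2-SVP in the gas phase.

The remaining level returns a 24.9 kcal/mol barrier in electronic energy above the separated molecules at ωB97X-D/def2-TZVP//B3LYP-D3(BJ)/def2-SVP in the gas phase, and with it a reaction energy of -22.2 kcal/mol in electronic energy between the separate, relaxed molecules of the two sides at ωB97X-D/def2-TZVP//B3LYP-D3(BJ)/def2-SVP in the gas phase. For this last pair of levels, going from B3LYP-D3(BJ)/def2-SVP to ωB97X-D/def2-TZVP//B3LYP-D3(BJ)/def2-SVP, in electronic energy in the gas phase, raises the barrier, counted from the separated molecules, by 7.7 kcal/mol.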